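A: Start with what the forecaster had in hand: the drawn structures, the list of bonds that change, the method and the medium. It had no energy, no length and no charge from the calculation.

B: And the structures themselves?

A: The reactant is `NC1CCO1`, with labels `N[CH:4]1[O:5][CH2:3][CH2:8]1`. It is a ring of four atoms, and the amino group stands on C4, the carbon joined to O5. C3-C8 breaks and C4-O5 breaks. What is left is `C=CN` and `C=O`.

B: Two bonds on opposite sides of the ring. How did the forecaster treat them?

A: The forecaster reasoned that the ring would not open evenly and that the substituent should decide which bond goes further. It thought that the nitrogen lone pair would push electron density toward the neighbouring carbon-oxygen bond. The forecaster argued that the same lone pair could steady positive charge on C4, while O5 could carry negative charge. C4-O5 was therefore expected to be stretched beyond bonding range at the saddle point. C3-C8 was expected to be stretched by a smaller amount, since the forecaster thought it would have to wait for charge to develop.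

B: What about the barrier?

A: The forecaster reasoned that opening the small ring would cost less than cleaving an ordinary ether. It thought that the amino group should bring the cost down again relative to the unsubstituted ring.

B: And the place of the saddle point on the path?

A: The forecaster judged that one bond would be far along and the other would be near its start. It guessed a central transition state overall.

B: Then the geometry. Where does C4-O5 begin, and where does it stand at the saddle point?

A: The optimised structures have C4-O5 at 1.46 Å at the reactant end of the path and C4-O5 at 2.33 Å at the transition state. For this bond, the forecast of 2.15 Å for C4-O5 came out 0.18 Å too short.

B: The carbon-carbon bond across the ring?

A: There the calculation finds C3-C8 at 1.54 Å at the reactant end of the path and C3-C8 at 1.64 Å at the transition state. The forecast of 1.85 Å for C3-C8 came out 0.21 Å too long.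

B: Lengths are one measure. What do the bond orders say?

A: A convention is needed for that: the charges are IAO charges and the bond orders are of Wiberg's kind, in the IAO basis, at B3LYP-D3(BJ)/def2-SVP. With it, the bond order of C4-O5 at the transition state, 0.23, is smaller than that of C3-C8, 0.81. Counted as progress, C4-O5 has covered 75% of the way to its product bond order at the transition state, and C3-C8 has covered 21% of the way to its product bond order.

B: Does the vibration at the saddle point share out the same way?

A: The saddle point has a single imaginary frequency of 710i cm-1, and of the stretching of the two breaking bonds in the imaginary mode, C4-O5 makes up 70%.

B: And oxygen's charge?

A: The computed charges are -0.46 e on O5 at the reactant end of the path and -0.70 e on O5 at the transition state.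

B: How far along is the saddle point as a whole?

A: In the calculation, the two breaking bonds have made 48% of their change in bond order on average. On its position along the path, the blind forecast that the transition state would be central holds: the saddle point is central.

B: Now the height. Which convention applies to the energies?

A: This one: unless something else is named, an energy here is an electronic energy at M06-2X/def2-TZVP on geometries from B3LYP-D3(BJ)/def2-SVP in the gas phase, and a barrier is counted from the minimum at the reactant end of the path. The two ends of the path are separated by an 11.1 kcal/mol reaction energy in electronic energy between the minima at the two ends of the path at M06-2X/def2-TZVP//B3LYP-D3(BJ)/def2-SVP in the gas phase.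

B: Do the other methods give another height?

A: One of them yields a 42.8 kcal/mol barrier in electronic energy above the minimum at the reactant end of the path at B3LYP-D3(BJ)/def2-SVP in the gas phase. Another yields a 45.2 kcal/mol barrier in electronic energy above the minimum at the reactant end of the path at ωB97M-V/def2-TZVP//B3LYP-D3(BJ)/def2-SVP in the gas phase. The third climb comes out as a 46.1 kcal/mol barrier in electronic energy above the minimum at the reactant end of the path at M06-2X/def2-TZVP//B3LYP-D3(BJ)/def2-SVP in the gas phase.

B: And the verdict there?

A: As to that height, the blind forecast of 42.0 kcal/mol for the barrier in electronic energy above the minimum at the reactant end of the path at M06-2X/def2-TZVP//B3LYP-D3(BJ)/def2-SVP in the gas phase came out 4.1 kcal/mol too low.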